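Notes to self on one step: `O=[C:3]1[CH:8]=[C:7](c2ccncc2)[C@@H:9]1F>>O=[C:3]=[CH:8]/[C:7](c1ccncc1)=[CH:9]\F`.

The forecaster reasoned that a four-membered ring holding a carbonyl and a double bond should pay back a lot of energy on opening to a conjugated open chain.

The step drawn here, read from left to right, is an electrocyclic ring opening of a cyclobutenone to a vinylketene.

Going through the drawing atom by atom: the ring on the left is made of four carbons. C3 carries the carbonyl oxygen, C8 is the ring CH, C7 carries the pyridyl group, and C9 carries the fluorine and one hydrogen. C8 and C7 share the ring double bond. C9 is the only saturated ring atom as drawn, and it is the stereocentre. The pyridyl group is attached through the carbon opposite its nitrogen. On the right the four-membered ring is gone. C3-C9 breaks, so C3 and C9 end up at opposite ends of an open chain. C3-C8 rises to a double bond and C7-C9 rises to a double bond, while C8-C7 drops to a single bond. That leaves C3 as the central carbon of the ketene, still bonded to its oxygen, and C9 as the fluorinated end of a new alkene.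

The forecaster mistakenly argued that the fluorine on C9 would rotate outward during the opening (in the drawn product it has turned inward, cis to C8), and on that premise held that its lone pair should mix into the antibonding orbital of the breaking bond. It thought the pyridyl group on C7 would extend the conjugation and help the transition state a little. The forecaster concluded that these effects should ease the barrier. It expected a stretched C3-C9 bond at the transition state. The forecaster judged that geometry to be neither like the reactant nor fully opened.

Now the calculation, beginning with the geometry. The optimised ring has a C3-C9 distance of 1.57 Å at the reactant end of the path. A transition state joins the two ends of the path, with a single imaginary frequency of 641i cm-1, and the same bond there shows a C3-C9 distance of 2.10 Å at the transition state. For that distance, the forecast of 2.12 Å for C3-C9 came out 0.02 Å too long, which counts as a hit.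

Next comes the energy side of the step. Energies are given in free energy (low modes after Grimme, 1 atm) at ωB97M-V/def2-TZVP//B3LYP-D3(BJ)/def2-SVP in the gas phase, unless something else is named, and a barrier is counted from the minimum at the reactant end of the path. Going from the ring over that transition state, the calculation finds a barrier in free energy (low modes after Grimme, 1 atm) above the minimum at the reactant end of the path at ωB97M-V/def2-TZVP//B3LYP-D3(BJ)/def2-SVP in the gas phase that comes to 35.0 kcal/mol. The blind forecast of 26.0 kcal/mol for the barrier in free energy (low modes after Grimme, 1 atm) above the minimum at the reactant end of the path at ωB97M-V/def2-TZVP//B3LYP-D3(BJ)/def2-SVP in the gas phase came out 9.0 kcal/mol too low. The whole step carries a -2.6 kcal/mol reaction energy in free energy (low modes after Grimme, 1 atm) between the minima at the two ends of the path at ωB97M-V/def2-TZVP//B3LYP-D3(BJ)/def2-SVP in the gas phase.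

Then the charges on the two carbons of the breaking bond, and the bonding around them. The bond orders are of Wiberg's kind, in the IAO basis and the charges are IAO charges, at B3LYP-D3(BJ)/def2-SVP. The two carbons begin as C3 with a charge of 0.35 e at the reactant end of the path and C9 with a charge of 0.12 e. The same pair then appears as C3 with a charge of 0.40 e at the transition state and C9 with a charge of 0.06 e. The breaking bond itself stands at a C3-C9 bond order of 0.41, and C3-C9 has made 58% of its change in bond order. Around it the chain shows a C3-C8 bond order of 1.34, a C7-C9 bond order of 1.27 and a C8-C7 bond order of 1.34. Along the path the bonds change in one stage. The blind forecast that the transition state would be central holds: this is a central transition state.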